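`CC(C)(C)[C@@H:7]1[CH2:8][O:4][C:9]1=O`

A tert-butyl group sits on C7 of the four-membered ring in `CC(C)(C)[C@@H:7]1[CH2:8][O:4][C:9]1=O`, and that carbon also carries one hydrogen and is the one stereocentre of the molecule. Next to C7 stand the methylene carbon C8 and the carbonyl carbon C9, and the ring oxygen O4 links C8 to C9. The step as drawn is `CC(C)(C)[C@@H:7]1[CH2:8][O:4][C:9]1=O>>CC(C)(C)[CH:7]=[C:9]=O.[CH2:8]=[O:4]`.

As drawn, from left to right, this step is a [2+2] cycloreversion of a beta-lactone to a ketene and a carbonyl compound.

What does each of the other reacting atoms bear? C8 holds two hydrogens and is bonded to C7 and O4, with no further group. O4 has two bonds, both in the ring, to C8 and to C9. C9 carries no hydrogen; its third neighbour is the carbonyl oxygen outside the ring, doubly bonded to it, and that oxygen stays on C9 throughout.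

Which bonds are cut? Two ring bonds break, C7-C8 and O4-C9. These two share no atom, so the ring comes apart into two pieces of two ring atoms each: C7 with C9, and C8 with O4.

What is new in the products? They are `CC(C)(C)[CH:7]=[C:9]=O` and `[CH2:8]=[O:4]`. C7-C9 rises to a double bond, and C9 now bears two double bonds, one to C7 and one to its oxygen. C8-O4 rises to a double bond, and C8 is now the carbon of formaldehyde. C7 keeps its tert-butyl group and its hydrogen and is no longer a stereocentre.

The geometries come from B3LYP-D3(BJ)/def2-SVP; the barriers, electronic energies in the gas phase, count from the reactant at its lowest located minimum. 57.2 kcal/mol at B3LYP/def2-SVP, 57.4 kcal/mol at B3LYP-D3(BJ)/def2-SVP: this step's barrier moves by +0.2 kcal/mol between the two. In its class, 161 steps computed alike, the same change comes to -0.6 kcal/mol in the median and to between -1.1 kcal/mol and 0.0 kcal/mol in eight of ten: this step lies over the upper end of that span. For a next step of this class computed alike: add the class's median to the barrier at B3LYP/def2-SVP and allow for 0.6 kcal/mol: so near the sum came to the barrier at B3LYP-D3(BJ)/def2-SVP in eight of ten or more of these steps. Tried on this step: 56.6 kcal/mol expected, 57.4 kcal/mol found at B3LYP-D3(BJ)/def2-SVP: off by 0.8 kcal/mol, outside the allowance.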